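`CC(C)C/[C:8](=[CH:5]/[O:9][C:1](C)=O)[C:2](C)=[O:7]>>CC(C)C/[C:8]([CH:5]=[O:9])=[C:2](\C)[O:7][C:1](C)=O`

`C[Si](C)(C)/[C:8](=[CH:5]/[O:9][C:1](C)=O)[C:2](C)=[O:7]>>C[Si](C)(C)/[C:8]([CH:5]=[O:9])=[C:2](\C)[O:7][C:1](C)=O`

The two reactions drawn here belong to one class: read from left to right, each is a 1,5-shift of an acyl group between the two oxygens of an enol ester of a 1,3-dicarbonyl compound.

One group separates the two structures: on C8 the isobutyl member carries an isobutyl group, and the trimethylsilyl member carries a trimethylsilyl group, bonded there through its silicon atom. Everything else is common to both. Each reactant is an enol acetate: C5, bearing one hydrogen, is double-bonded to C8 and holds O9, and O9 bears the acetyl group through C1. C8 is also bonded to C2, the carbon of a ketone, with a methyl group on C2 and O7 as its carbonyl oxygen. In the shift the new bond O7-C1 forms and O9-C1 breaks. Along the chain of O9, C5, C8, C2 and O7 the drawn bonds change as well: C5-O9 rises to a double bond, C8-C5 drops to a single bond, C2-C8 rises to a double bond and O7-C2 drops to a single bond. The changed group stands off the two bonds that form and break: C8 belongs to neither, and it lies next to C2 and C5, the carbons bearing O7 and O9. Each product is again an enol acetate, with its acetyl group on O7, and C5 is now an aldehyde carbon.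

Both levels use one set of geometries, optimised at B3LYP-D3(BJ)/def2-SVP; at 1.0 kcal/mol or less a gap counts as too close to call; for either member a barrier is the height above the reactant at its lowest located minimum; the kind of energy and the medium stay the same throughout: electronic energy, in the gas phase.

For the isobutyl member the barrier at M06-2X/def2-TZVP is 21.1 kcal/mol, for the trimethylsilyl member it is 22.0 kcal/mol; at 0.9 kcal/mol apart the two are too close to call.

At ωB97M-V/def2-TZVP the calculation gives 18.6 kcal/mol for the isobutyl member and 19.8 kcal/mol for the trimethylsilyl member; the isobutyl member's is the lower by 1.2 kcal/mol.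

The change from M06-2X/def2-TZVP to ωB97M-V/def2-TZVP moves the isobutyl member's barrier by -2.5 kcal/mol and the trimethylsilyl member's by -2.2 kcal/mol; with its sign, as the trimethylsilyl member's barrier less the isobutyl member's, the gap reads +0.9 kcal/mol and then +1.2 kcal/mol: a move of 0.3 kcal/mol.

Taking the counted pairs of the class together, 311 pairs of 235 reactions, the same change of level moves a barrier by 2.3 kcal/mol in the median and a pair's gap by 0.2 kcal/mol, sizes without sign; eight of ten gaps move by 0.4 kcal/mol or less; of the 170 pairs whose gap is called at M06-2X/def2-TZVP, the order at ωB97M-V/def2-TZVP is the same in 158, the reverse in none and too close to call in 12; the count takes in this pair too.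

With a further pair of the class in view, the gap at M06-2X/def2-TZVP stands for the gap at ωB97M-V/def2-TZVP, give or take 0.4 kcal/mol in eight cases of ten; the barriers themselves move at least twice as far: 2.3 kcal/mol in the median against 0.2 kcal/mol; how true either level is lies outside these numbers.

For this pair the gap's move is 0.3 kcal/mol: within the 0.4 kcal/mol that covers eight cases of ten; the order of the two is too close to call at M06-2X/def2-TZVP and called at ωB97M-V/def2-TZVP, with the isobutyl member the lower.

How often such an estimate holds was counted on some computed cases of the class; for further cases it may hold less often.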